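On seeing `Br[c:3]1o[cH:5][cH:2][cH:8]1.O=C/[CH:1]=[CH:6]/c1ccco1>>O=C[C@H:1]1[C@@H:5]2O[C@@:3](Br)([CH:8]=[CH:2]2)[C@@H:6]1c1ccco1`, the forecaster thought of the brominated furan ring as a reluctant reactant. As drawn, from left to right, this step is a Diels-Alder reaction. Partner A is `Br[c:3]1[cH:8][cH:2][cH:5]o1`, which bears C2, C3, C5 and C8, and partner B is `O=C/[CH:1]=[CH:6]/c1ccco1`, which bears C1 and C6. As drawn, bromine sits on C3, C5 carries only hydrogen, the formyl group stands on C1 and a furyl group on C6. Two bonds form, C3-C6 and C5-C1, and the ring oxygen between C3 and C5 ends up as the bridge of the bicyclic product. C6-C1 drops to a single bond, C3-C8 and C2-C5 each drop to a single bond, and C8-C2 rises to a double bond.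

A reader of these structures would want three things: the height of the barrier, the lengths of the two new contacts, and the place of the transition state on the path. The forecaster reasoned that the ring would have to surrender part of its stabilisation on the way to the transition state. That loss should push the barrier up. It expected the aldehyde on C1 to help somewhat and the conjugated furyl group on C6 to dilute that help. In the forecaster's view, the lost translational and rotational freedom would also count against the free energy. The forecaster argued that C3-C6 would join the two most encumbered atoms, and it expected this contact to lag. C5-C1 should be the shorter contact, since it would join an unsubstituted ring end to the carbon bearing the aldehyde. The forecaster judged that the transition state should lie in the middle of the path, since ring stabilisation would be going and the forming bonds would be only moderately stretched.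

The path examined is the endo one, with the formyl group s-cis to the C6-C1 double bond and the reacting atoms forming a ring of six atoms at the transition state. The optimised saddle point has a single imaginary frequency of 494i cm-1. How high does it lie? Here the level is B3LYP-D3(BJ)/def2-TZVP//B3LYP-D3(BJ)/def2-SVP in the gas phase, energies are told in free energy (low modes after Grimme, 1 M) and a barrier is measured from the separated molecules, save where something else is named. The electronic profile shows an 18.4 kcal/mol barrier in electronic energy above the separated molecules at B3LYP-D3(BJ)/def2-SVP in the gas phase. The free-energy profile shows a 36.7 kcal/mol barrier in free energy (low modes after Grimme, 1 M) above the separated molecules at B3LYP-D3(BJ)/def2-TZVP//B3LYP-D3(BJ)/def2-SVP in the gas phase. The blind forecast of 30.0 kcal/mol for the barrier in free energy (low modes after Grimme, 1 M) above the separated molecules at B3LYP-D3(BJ)/def2-TZVP//B3LYP-D3(BJ)/def2-SVP in the gas phase proved 6.7 kcal/mol too low. Across the whole step the balance is a 19.0 kcal/mol reaction energy in free energy (low modes after Grimme, 1 M) between the separate, relaxed molecules of the two sides at B3LYP-D3(BJ)/def2-TZVP//B3LYP-D3(BJ)/def2-SVP in the gas phase. What does the climb cost each molecule? The electronic distortion energy of partner B at B3LYP-D3(BJ)/def2-SVP in the gas phase, 17.3 kcal/mol, is smaller than that of partner A, 27.1 kcal/mol. Set against these distortions is an electronic interaction energy of -26.1 kcal/mol between the two distorted partners at the transition state at B3LYP-D3(BJ)/def2-SVP in the gas phase.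

Next comes the geometry of the two contacts. The optimised structure has C3-C6 measuring 2.11 Å at the transition state. The forecast of 2.42 Å for C3-C6 proved 0.31 Å too long. The other new bond shows C5-C1 measuring 2.06 Å. The forecast of 2.18 Å for C5-C1 proved 0.12 Å too long, which counts as a hit.

How far has each bond come? The bond orders are of Wiberg's kind, in the IAO basis and the charges are IAO charges, at B3LYP-D3(BJ)/def2-SVP. The two forming bonds carry a C3-C6 bond order of 0.44 at the transition state and a C5-C1 bond order of 0.47. Within the old framework the calculation has a C8-C2 bond order of 1.62 and a C6-C1 bond order of 1.26. Turning to the orbitals of the separate molecules, the gap from the HOMO of partner B to the LUMO of partner A at B3LYP-D3(BJ)/def2-SVP, 6.2 eV, is larger than the gap from the HOMO of partner A to the LUMO of partner B at B3LYP-D3(BJ)/def2-SVP, 4.0 eV. Charge moves as well: partner A has given up 0.13 e of charge at the transition state, and partner B has taken up 0.13 e of charge at the transition state. The two forming bonds have made 50% of their change in bond order on average at the transition state. The blind forecast that the transition state would be central holds: the transition state is central. On the same geometries the more reliable ωB97M-V/def2-TZVP gives this step a reaction energy of +6.1 kcal/mol in free energy.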